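Looking at `O=C1[C:5]([C@@H]2CC[C@@]1(C(=O)Nc1ccc(cc1)OC)C2(C)C)=[CH2:2].[N:9](C)([CH2:7])C>>[N:9]([CH2:7][CH2:2][C:5]1C([C@@]2(C(=O)Nc3ccc(OC)cc3)CC[C@@H]1C2(C)C)=O)(C)C`, the forecaster reasoned that the nitrogen lone pair should feed the singly occupied orbital on C7 and make that carbon strongly nucleophilic.

The change drawn is an addition of a carbon radical to the methylene carbon of an alkene that bears a carbonyl group.

What can be read off the drawing with no assumption at all? C2 is the methylene carbon, doubly bonded to C5, and C5 stands next to the ring ketone. One new bond forms, C2-C7, and C2-C5 becomes a single bond. In the product the unpaired electron stands on C5.

What might somebody infer from those structures alone? The forecaster argued that the ketone should lower the acceptor orbital of the alkene and give a good polar match between the partners. It reasoned that the ketone would stabilise the unpaired electron on C5, so the step should be strongly exothermic. How long should the forming bond be at the saddle point? The forecaster concluded that such an addition should have an early transition state with C2-C7 still long. And how high should the barrier be? The forecaster judged that some of the contact between the partners would be lost at the reactive geometry. It reasoned that the barrier should combine a low intrinsic part with the cost of reorganising the partners.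

What kind of evidence can test all this?

The origin of energies and coordinates is the neural network potential OrbMol v2.

The zero is the complex of both partners, in gas-phase electronic energy.

What is the barrier, then? The calculation assigns the step a 3.2 kcal/mol barrier; the blind forecast of 6.0 kcal/mol for the barrier ended up 2.8 kcal/mol too high. The start is one located arrangement of the partners, in one conformer, which need not be the lowest.

And what is the energy balance of the whole step? It comes to a reaction energy of -21.8 kcal/mol, from start to end of the path.

Which distances belong to these energies? The alkene bond has to be asked about next, and its three pictures show a C2-C5 length of 1.32 Å at the path's reactant end, C2-C5 measuring 1.34 Å in the transition state and C2-C5 measuring 1.48 Å at the product end of the path.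

What of the bond between nitrogen and the radical carbon? Its three pictures give N9-C7 measuring 1.37 Å at the reactant end of the path, N9-C7 measuring 1.36 Å at the saddle and N9-C7 measuring 1.44 Å at the product end of the path.

That leaves the bond between the two partners. The product has C2-C7 at 1.56 Å at the path's end.

Where does this bond stand at the top of the barrier? The computed structure shows C2-C7 of length 2.54 Å at the saddle point; the guess of 2.35 Å for C2-C7 turned out 0.19 Å too short. The potential imitates ωB97M-V/def2-TZVPD.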